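`COc1ccc[c:5]([N:9]=[N+:4]=[N-:2])[n:7]1>>COc1ccc[c:5]2[n:9][n:4][n:2][n:7]12`

`c1cc(-c2ccoc2)[n:7][c:5]([N:9]=[N+:4]=[N-:2])c1>>c1cc(-c2ccoc2)[n:7]2[n:2][n:4][n:9][c:5]2c1`

Taken from left to right as drawn, each of the two reactions is an azide-tetrazole ring closure.

The methoxy member and the 3-furyl member start from the same core, a pyridine ring carrying an azide group. On the left-hand side of each, the azide is attached to ring carbon C5 through N9 and runs on through N4 to its end at N2, while C5 is also bonded to the ring nitrogen N7. The right-hand side of each is one fused system, a five-membered tetrazole ring sharing an edge with the six-membered ring. The new bond is N7-N2, which the left-hand side does not have. It closes the ring that runs C5, N9, N4, N2, N7 and back to C5. No connection between atoms is gone. The formal plus charge on N4 and the formal minus charge on N2 are absent on the right-hand side. The two members differ in one group, on the other ring carbon bonded to N7: a methoxy group, attached through its oxygen, in the methoxy member, and a furan ring, attached through one of its carbons, in the 3-furyl member. On both sides of each reaction, that group stands next to N7, a ring atom that gains a bond.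

The four numbers rest on the structures optimised at B3LYP-D3(BJ)/def2-SVP; either member's reaction energy is a difference between the reactant and the product, each at its lowest located minimum: right-hand side less left-hand side; only the level changes; the reaction energies stay electronic and in the gas phase; a difference of 1.0 kcal/mol or less is too close to call; above that, the lower reaction energy is the more negative or less positive one.

The methoxy member's reaction energy at B3LYP/def2-SVP amounts to 10.4 kcal/mol, the 3-furyl member's to 1.4 kcal/mol; the two differ by 9.0 kcal/mol, with the 3-furyl member the lower.

The reaction energies at B3LYP-D3(BJ)/def2-SVP are 9.6 kcal/mol (the methoxy member) and 0.0 kcal/mol (the 3-furyl member): the 3-furyl member is lower in reaction energy by 9.6 kcal/mol.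

The difference, the 3-furyl member's reaction energy less the methoxy member's, is what a formal exchange would cost or give: the 3-furyl member's reaction forwards together with the methoxy member's backwards.

The shifts from B3LYP/def2-SVP to B3LYP-D3(BJ)/def2-SVP are -0.8 kcal/mol (the methoxy member) and -1.4 kcal/mol (the 3-furyl member); with its sign, the difference is -9.0 kcal/mol before and -9.6 kcal/mol after the change, 0.6 kcal/mol apart.

For this class the count runs over 447 pairs, which draw on 391 reactions: signs aside, the median is 0.7 kcal/mol for a reaction energy's shift and 0.1 kcal/mol for a difference's change, and 0.1 kcal/mol bounds the change in eight pairs out of ten; a lower member can be named at B3LYP/def2-SVP in 166 pairs: at B3LYP-D3(BJ)/def2-SVP the same member is lower in 159, the other in none, and the call is too close in 7; this pair was itself counted for the class.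

On a further pair from this class, no correction is applied: the difference at B3LYP/def2-SVP is taken over at B3LYP-D3(BJ)/def2-SVP, and eight times out of ten that misses by 0.1 kcal/mol or less; of the 166 ranked pairs the ranking survives in 159; a difference changes by 0.1 kcal/mol in the median, a reaction energy on its own shifts by 0.7 kcal/mol: at least twice as much; the 0.1 kcal/mol reflects how the differences scatter, not how accurate either level is.

This pair: a change of 0.6 kcal/mol in the difference, outside the 0.1 kcal/mol that covers eight pairs in ten; and the 3-furyl member keeps the lower reaction energy from B3LYP/def2-SVP to B3LYP-D3(BJ)/def2-SVP.

How often such an estimate holds was counted on some computed cases of the class; for further cases it may hold less often.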